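`O=Cc1cn[c:6]([N:4]=[N+:7]=[N-:2])[n:1]c1`

The structures as drawn carry an azide group on ring carbon C6 and a ring nitrogen, N1, directly beside it: `O=Cc1cn[c:6]([N:4]=[N+:7]=[N-:2])[n:1]c1>>O=Cc1cn[c:6]2[n:4][n:7][n:2][n:1]2c1`. As drawn, from left to right, this step is an azide-tetrazole ring closure.

The reactant is a pyrimidine with two substituents: the azide group on C6 and an aldehyde group at the ring carbon para to C6. The three nitrogens of the azide group form an open chain, from N4, bound to C6, through N7 to the terminal N2. As drawn, N7 bears a formal positive charge and N2 a formal negative charge, and the molecule as a whole is neutral. N1 carries no substituent and no formal charge. N2 likewise carries no substituent.

The product is a bicycle in which a five-membered tetrazole ring is fused to the pyrimidine ring. Its five ring members are C6, N4, N7, N2 and N1, and the two rings share C6 and N1. The new bond is N1-N2, which closes the five-membered ring and gives N1 a third ring bond. No bond breaks. C6-N4, drawn single on the reactant side, gains double-bond character in the product. The formal charges on N7 and N2 are gone on the product side, where no atom bears one as drawn. One molecule stands on each side, and the two are isomers.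

In this class one molecule becomes another; each reaction energy is the difference between the reactant and the product, each at its lowest located minimum: what the product side has, less what the reactant side has; energies, geometries and harmonic frequencies alike come from B3LYP-D3(BJ)/def2-SVP, gas phase. A correction of +0.8 kcal/mol leads from this step's reaction energy of 7.6 kcal/mol in electronic energy to 8.4 kcal/mol with zero-point energy. Zero-point energy is what vibrations hold even at absolute zero; as many molecules leave as entered, and what changes is how stiff the vibrations are. Leaving the class aside and counting all 14,077 computed steps in which one molecule becomes another, none larger than 26 non-hydrogen atoms, the middle one of the corrections is 0.0 kcal/mol; four in five stay between -0.9 kcal/mol and +1.8 kcal/mol; a step of an unknown class can go by its electronic reaction energy alone, give or take 1.8 kcal/mol. In this one class 401 steps are counted: median correction +1.0 kcal/mol, four fifths of them between +0.9 kcal/mol and +1.7 kcal/mol; this step's own correction lies under that range. For a further step of the class: add 1.0 kcal/mol to its electronic reaction energy to obtain the one with zero-point energy; margin 0.7 kcal/mol, as far as that range reaches from the median; it is the correction's spread that the margin measures: how accurate the reaction energy is at this level is another matter. Here the rule by the count of molecules leaves 7.6 kcal/mol as it stands, and the calculation gives 8.4 kcal/mol: a gap of 0.8 kcal/mol, inside that rule's margin of 1.8 kcal/mol. Worked with the class's median, 7.6 kcal/mol plus 1.0 kcal/mol comes to 8.6 kcal/mol, 0.2 kcal/mol from the computed 8.4 kcal/mol, inside the class's margin of 0.7 kcal/mol; the nearer estimate is the class's; a step beyond the end of the class's range that lies nearer the median can still lie inside the class's margin, which is that range's longer side.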